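In `Clc1ccc([C:8](c2ccc(Cl)cc2)=[O+:6][O-:4])cc1.[NH3:2]>>Clc1ccc([C:8](c2ccc(Cl)cc2)([O:6][OH:4])[NH2:2])cc1`, the reacting carbon C8 carries two para-chlorophenyl rings, and its third neighbour is O6, drawn with a double bond.

As drawn, from left to right, this step is an addition of an N-H bond across a carbonyl oxide.

The left side holds two molecules. The carbonyl oxide `[O-:4][O+:6]=[C:8](c1ccc(Cl)cc1)c1ccc(Cl)cc1` is neutral overall with separated formal charges: O6 bears the positive charge, and the terminal O4, joined to O6 alone, bears the negative one. Its partner is ammonia, `[NH3:2]`, whose nitrogen N2 carries three hydrogens, H2 among them, and no formal charge.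

The right side holds one molecule, `[NH2:2][C:8]([O:6][OH:4])(c1ccc(Cl)cc1)c1ccc(Cl)cc1`, which is drawn with no formal charges. C8 there has four neighbours: N2, O6 and the two rings. N2 stands as an amino group with two hydrogens, while O6 and O4 make up a hydroperoxy group with the former H2 on O4.

Two bonds form and one breaks. C8-N2 is the new bond that joins the ammonia nitrogen to the carbon of the carbonyl oxide. O4-H2 is the new bond at the terminal oxygen. N2-H2 is lost from ammonia, and H2 passes from N2 to O4. C8-O6 drops to a single bond. The nitrogen and the hydrogen come from one molecule and end on different atoms, at the two ends of the three-atom chain C8, O6, O4.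

The comparison is of electronic energies in the gas phase; both levels are run on one set of geometries, from B3LYP-D3(BJ)/def2-SVP; each reaction energy is taken between the separate, relaxed molecules of the two sides.

From B3LYP-D3(BJ)/def2-SVP to B3LYP-D3(BJ)/def2-TZVP this step's reaction energy goes from -40.3 kcal/mol to -32.2 kcal/mol; that is a shift of +8.1 kcal/mol.

For this class (41 counted steps), the shift has its median at +8.1 kcal/mol; +7.1 kcal/mol to +9.2 kcal/mol holds eight of ten; this step, one of those counted, lies inside that span.

Given a further step of the class, add 8.1 kcal/mol to the value at B3LYP-D3(BJ)/def2-SVP, and the result estimates that step's reaction energy at B3LYP-D3(BJ)/def2-TZVP; 1.1 kcal/mol is the margin (how far that span reaches from its median); it is the shift's spread that the margin measures: how near either level comes to the true value is another matter.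

On this step -40.3 kcal/mol plus 8.1 kcal/mol gives -32.2 kcal/mol, which is the value computed at B3LYP-D3(BJ)/def2-TZVP to the tenth; if the 8.1 kcal/mol is left out, the gap comes to 8.1 kcal/mol. For steps much like this one the more reliable ωB97M-V/def2-TZVP puts the reaction energy about 11 kcal/mol lower than B3LYP-D3(BJ)/def2-TZVP does, which would make it about -43 kcal/mol for this step.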